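`[CH2:7]=[S+:1][O-:8].C[C:5](C)=[CH:6]C(F)(F)F>>C[C:5]1(C)[O:8][S:1][CH2:7][C@@H:6]1C(F)(F)F`

`[CH2:7]=[S+:1][O-:8].C[C:5](C)=[CH:6]C(F)F>>C[C:5]1(C)[O:8][S:1][CH2:7][C@@H:6]1C(F)F`

Read from left to right, both reactions drawn here are of one class: each is a 1,3-dipolar cycloaddition of a sulfine (a thiocarbonyl oxide) to an alkene.

Both reactions share one sulfine, `[CH2:7]=[S+:1][O-:8]`, a chain of three atoms: the methylene carbon C7, the sulfur S1 with its formal positive charge, and the oxygen O8 with its formal negative charge. Its partner in the trifluoromethyl member is the alkene `C[C:5](C)=[CH:6]C(F)(F)F`, and in the difluoromethyl member the alkene `C[C:5](C)=[CH:6]C(F)F`; in each, the double bond joins C5, which bears two methyl groups, to C6, which bears one hydrogen and the fluorinated group. In both members two bonds form: C7-C6, between the methylene end of the sulfine and the alkene, and O8-C5, between the oxygen end and the alkene carbon with the two methyl groups. C7-S1 drops to a single bond, and C6-C5 drops to a single bond; no bond breaks as drawn. The one group changed stands on C6: a trifluoromethyl group in the trifluoromethyl member, and a difluoromethyl group in the difluoromethyl member, where a hydrogen takes the place of one fluorine. It sits directly on an atom of the new bond C7-C6. The products, `C[C:5]1(C)[O:8][S:1][CH2:7][C@@H:6]1C(F)(F)F` from the trifluoromethyl member and `C[C:5]1(C)[O:8][S:1][CH2:7][C@@H:6]1C(F)F` from the difluoromethyl member, are saturated rings of five atoms, C5, O8, S1, C7 and C6 in sequence, with a neutral sulfur, the two methyl groups on C5 and the fluorinated group on C6.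

A gap is called only where it is larger than 1.0 kcal/mol; the numbers compared are electronic energies in the gas phase; both levels are asked on one set of geometries, optimised at B3LYP-D3(BJ)/def2-SVP; either member's barrier starts from the separated molecules.

At M06-2X/def2-TZVP, the trifluoromethyl member has a barrier of 16.8 kcal/mol and the difluoromethyl member one of 15.4 kcal/mol; the difluoromethyl member's is the lower by 1.4 kcal/mol.

The trifluoromethyl member's barrier stands at 17.0 kcal/mol and the difluoromethyl member's at 16.1 kcal/mol at ωB97M-V/def2-TZVP, a gap of 0.9 kcal/mol: too close to call.

The trifluoromethyl member's barrier moves by +0.2 kcal/mol from M06-2X/def2-TZVP to ωB97M-V/def2-TZVP, the difluoromethyl member's by +0.7 kcal/mol; the gap, the difluoromethyl member's barrier less the trifluoromethyl member's, goes from -1.4 kcal/mol to -0.9 kcal/mol: a move of 0.5 kcal/mol.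

Across 481 counted pairs of 378 reactions in this class, a single barrier moves by a median of 0.3 kcal/mol, the gap of a pair by a median of 0.2 kcal/mol, signs left aside; eight of ten gaps keep within 0.4 kcal/mol; counted over the 337 pairs whose gap is called at M06-2X/def2-TZVP: the same order at ωB97M-V/def2-TZVP in 320, the other order in none, too close to call in 17; the count holds this pair too.

Where a further pair of the class comes in, take the gap at M06-2X/def2-TZVP as the estimate of the gap at ωB97M-V/def2-TZVP, usually to within 0.4 kcal/mol; the barriers themselves move somewhat further: 0.3 kcal/mol in the median against 0.2 kcal/mol, less than twice as far; these numbers leave aside how near either level comes to the truth.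

Here the gap moves by 0.5 kcal/mol and so lies beyond the 0.4 kcal/mol that eight of ten keep; and the order that is called at M06-2X/def2-TZVP cannot be called at ωB97M-V/def2-TZVP.

How often such an estimate holds was counted on some computed cases of the class; for further cases it may hold less often.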